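I start with what the two paths share. The same two molecules go in, `COC(=O)C[N+:8](=[CH2:2])[O-:5]` and `Cl[C:1]#[CH:9]`. In the one with the ester group, three atoms make a chain: C2 is double-bonded to N8, and N8 carries O5. N8 has the positive formal charge and O5 the negative one. The ester group hangs from N8 through a methylene. In the other molecule a triple bond joins C1 and C9. C1 bears the chlorine and C9 bears a hydrogen.

The ends of the chain are C2 and O5. Each end must bond to one carbon of the triple bond. The drawn product has a ring of five atoms on either path: N8, O5, C2, C1 and C9. Two new bonds form on either path. C2-N8 drops to a single bond on both. C1-C9 is drawn double in both products. That is the common ground, and I fix it here.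

The fork is which carbon goes to which end. Here is the one way: `COC(=O)C[N+:8](=[CH2:2])[O-:5].Cl[C:1]#[CH:9]>>COC(=O)C[N:8]1[CH2:2][CH:9]=[C:1](Cl)[O:5]1`. I call it the substituted carbon at oxygen path. C2-C9 forms and O5-C1 forms. C1, with its chlorine, lands on O5, and the product is `COC(=O)CN1CC=C(Cl)O1`. Here is the other way: `COC(=O)C[N+:8](=[CH2:2])[O-:5].Cl[C:1]#[CH:9]>>COC(=O)C[N:8]1[CH2:2][C:1](Cl)=[CH:9][O:5]1`. I call it the substituted carbon at carbon path. C2-C1 forms and O5-C9 forms. Now C1 is bonded to C2, C9 is bonded to O5, and the product is `COC(=O)CN1CC(Cl)=CO1`.

Same atoms, same ring size, chlorine in a different place. Three things are open. How long are the new bonds at each transition state? How high is each barrier? Do the two paths differ in how far the bonds have come?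

I take the substituted carbon at oxygen path. Its reacting atoms form a ring of five atoms at the transition state. The optimised structure has 2.27 Å for C2-C9 and 2.17 Å for O5-C1 at the transition state of the substituted carbon at oxygen path. I turn to the substituted carbon at carbon path. Its reacting atoms also form a ring of five atoms at the transition state. There the calculation has 2.22 Å for C2-C1 and 2.17 Å for O5-C9 at the transition state of the substituted carbon at carbon path.

I have the geometries. Now the energies. Here the level is ωB97M-V/def2-TZVP//B3LYP-D3(BJ)/def2-SVP in the gas phase, energies are told in electronic energy and a barrier is measured from the separated molecules, save where something else is named. Each path has its barrier, and I set the two side by side. Going from the substituted carbon at carbon path to the substituted carbon at oxygen path lowers the barrier in electronic energy above the separated molecules at ωB97M-V/def2-TZVP//B3LYP-D3(BJ)/def2-SVP in the gas phase by 1.5 kcal/mol, from 11.9 kcal/mol to 10.4 kcal/mol. Where does that leave the fork? The substituted carbon at oxygen path is favoured over the substituted carbon at carbon path, of the paths computed.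

How far have the bonds come at the two saddle points? Bond orders are Wiberg bond orders in the IAO basis, at B3LYP-D3(BJ)/def2-SVP. The two paths are about the same in the mean share of their change in bond order that the two forming bonds have made and the synchronicity, all at the transition state. As for the place of the saddle point along the path, the transition state is early in both paths.

The paths do differ in their products. One ring has the chlorine on the carbon bonded to O5. The other has it on the carbon bonded to C2. What energy separates each ring from the starting molecules? The reaction energy in electronic energy between the separate, relaxed molecules of the two sides at ωB97M-V/def2-TZVP//B3LYP-D3(BJ)/def2-SVP in the gas phase on the substituted carbon at carbon path, -57.2 kcal/mol, is higher than that on the substituted carbon at oxygen path, -59.1 kcal/mol.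

One more pair of barriers remains, from the method that built the geometries. The barrier in electronic energy above the separated molecules at B3LYP-D3(BJ)/def2-SVP in the gas phase on the substituted carbon at carbon path, 6.5 kcal/mol, and that on the substituted carbon at oxygen path, 5.6 kcal/mol, are about the same.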